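`COC[C@]1(C)C[C@@H:6]2[CH:7]=[CH:8][C@H:3]1[N:1]=[N:2]2`

Two bridgehead carbons, C3 and C6, hold the reactant `COC[C@]1(C)C[C@@H:6]2[CH:7]=[CH:8][C@H:3]1[N:1]=[N:2]2` together. Each bears one hydrogen. C3 stands next to a quaternary carbon that carries a methyl group and a methoxymethyl group, whereas C6 stands next to a ring methylene, so the two bridgeheads differ in their neighbours. Three bridges run between C3 and C6: the nitrogen pair N1 and N2, joined by a double bond; the alkene carbons C7 and C8; and the link through the methylene and the quaternary carbon.

The step as drawn is `COC[C@]1(C)C[C@@H:6]2[CH:7]=[CH:8][C@H:3]1[N:1]=[N:2]2>>COC[C@]1(C)C[CH:6]=[CH:7][CH:8]=[CH:3]1.[N:2]#[N:1]`. As drawn, from left to right, this step is a retro-Diels-Alder loss of dinitrogen from the bridged adduct of an azine and an alkene or allene. Two bonds break, C6-N2 and N1-C3. C6-C7 rises to a double bond, C3-C8 rises to a double bond, and C8-C7 drops to a single bond. N2-N1 rises to a triple bond in the dinitrogen that leaves. The six-membered carbon ring remains, now with two double bonds. The drawing settles which bonds go. It leaves open how high the path climbs, where along it the transition state stands, and how the two carbon-nitrogen bonds share their breaking.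

The setting, unless another is named: electronic energy, B3LYP-D3(BJ)/def2-SVP, the gas phase, with a barrier measured from the minimum at the reactant end of the path. The bond orders are of Wiberg's kind, in the IAO basis.

Where along the stretch of bond change does the transition state lie? The transition state lies at 25% of the stretch of the path in which the bonds change. How high does it stand above the reactant? The climb comes out as a 6.3 kcal/mol barrier at B3LYP-D3(BJ)/def2-SVP in the gas phase, in electronic energy, above the minimum at the reactant end of the path. Evaluated on the same geometry, the calculation gives a 9.6 kcal/mol barrier at ωB97M-V/def2-TZVP//B3LYP-D3(BJ)/def2-SVP in the gas phase, in electronic energy, above the minimum at the reactant end of the path.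

How far have the breaking bonds come at that point? Early or late is judged here by the bond orders: on average the two breaking bonds have come 36% of their way at the transition state (early under 40%, late over 60%), which makes it early; the place on the way, in per cent of the stretch, is a second measure. How do C6-N2 and N1-C3 compare at the transition state? At the transition state, C6-N2 and N1-C3 are about equally far along. Do these two bonds change together along the path, or one after the other? Along the path C6-N2 and N1-C3 change together. The path has a single stage. Bond by bond, C6-N2 is half changed at 33% of the stretch of the path in which the bonds change, and N1-C3 is half changed at 34% of that stretch.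

Attention now turns to the carbons C3 and C6 and their bonds to N1 and N2. The point at 50% of the stretch of the path in which the bonds change has an electronic energy at B3LYP-D3(BJ)/def2-SVP in the gas phase of 2.5 kcal/mol below the minimum at the reactant end of the path, with 2.08 Å for C6-N2 (bond order 0.26), 2.06 Å for N1-C3 (0.27). The same atoms, C3 and C6, stay in view toward the close of the stretch. The point at 98% of that stretch has an energy of -24.8 kcal/mol, with 2.56 Å for C6-N2 (bond order 0.05), 2.48 Å for N1-C3 (0.06). The point at 98% of that stretch is not the path's end: its energy stands 13.2 kcal/mol above the minimum at the product end of the path. The whole step carries a reaction energy of -38.0 kcal/mol at B3LYP-D3(BJ)/def2-SVP in the gas phase, in electronic energy, between the minima at the two ends of the path.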